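How high is the barrier when an aryl group leaves cationic palladium for an alkene already held on the metal? The step in question is this one: `[Pd+:4]<-1<-2(<-[P:3](C)(CCC[P:6]2(C)C)C)([c:5]2cc(c(s2)Cl)-c2csc(n2)N/C(N)=N/[H])<-[CH2:1]=[CH:2]1C(OC)=O>>[Pd+:4]<-1<-2<-3(<-[P:3](C)(CCC[P:6]3(C)C)C)[C@@H:2]([CH2:1][c:5]32[cH]1c(-c1csc(N/C(N)=N/[H])n1)c(s3)Cl)C(OC)=O`. What happens here is the shift of an aryl carbon from cationic palladium to a bound alkene. On Pd4 sit a thiophene ring, bonded through C5, and an alkene whose C2 carries a methyl ester and whose C1 carries only hydrogens. The ligands of Pd4 at the start include bis(dimethylphosphino)propane. The source of structures and energies is OrbMol v2, a neural network potential. The thiophene carries a chlorine on a carbon beside its sulfur, and the next carbon carries a thiazole with a guanidine arm. In the drawing C5-C1 forms while Pd4-C1 breaks and Pd4-C5 loosens. On Pd4, C5 lies opposite P6 at the start and C2 opposite P3 at the end, and no rearranged form was calculated. At the start the alkene already lies near the plane of the other ligands, and the cost of turning it from an upright form is not counted. At the end the ring that moved is held side-on by Pd4, through C5 and a neighbouring carbon, drawn as two arrows. The complex holds a single positive charge in all, with no counterion.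

The forecaster saw the structures, the type of step, the method and a remark on the start, but no number. The forecaster reasoned that the diphosphine, with its moderate bite angle and methyl groups on phosphorus, added little steric pressure while holding the alkene and C5 together, and that the arrangement at the start asked for little reorganisation. The strong donor P6 was taken to weaken Pd4-C5 and favour migration, and the positive charge to make the metal electrophilic and the alkene more receptive. The ester was thought to polarise the alkene, sending the nucleophilic aryl carbon to the unsubstituted C1 while Pd4 slid onto C2; it also made the alkene a weaker donor, held only moderately at the start, which lowered the barrier. The pi cloud of the electron-rich thiophene was judged able to engage C1 during the migration, lowering the barrier further, while the chlorine and the distant thiazole-guanidine arm counted for little. The forecaster judged the trade of a pi bond and a metal-aryl bond for a carbon-carbon sigma bond and a metal-alkyl bond clearly downhill, with the side-on ring recovering part of the lost coordination. The saddle was pictured with Pd4, C5, C1 and C2 in one cyclic array and Pd4-C5 only modestly stretched.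

OrbMol v2 was fitted to ωB97M-V/def2-TZVPD; a small network taught at this level on like steps corrected its electronic energies. Pd4-C1 is 2.38 Å in the starting form, 2.37 Å at the top of the barrier and 2.77 Å in the final form. The zero is the starting form, with gas-phase electronic energy, where nothing else is named. The step passes through a saddle point 6.0 kcal/mol above the start in electronic energy. One starting conformer stands behind the barrier. The guess for the barrier in electronic energy, 14.0 kcal/mol, proved 8.0 kcal/mol too high. The calculation gives 6.5 kcal/mol as the free energy of activation at 298 K and one atmosphere (Grimme's treatment of low modes); in free energy at 298 K, end minus start is -23.5 kcal/mol. Thermal terms were taken from the uncorrected potential. The step ends 25.5 kcal/mol below its start in electronic energy; on end minus start in electronic energy the forecaster offered -16.0 kcal/mol, which is 9.5 kcal/mol too high. At the top of the barrier C5-C1 measures 2.08 Å; it is 2.70 Å in the starting form and 1.51 Å in the final form; for C5-C1 at the saddle point the forecast came to 2.07 Å, 0.01 Å too short. Pd4-C5 runs from 2.05 Å in the starting form to 2.09 Å at the top of the barrier; the guess for Pd4-C5 at the saddle, 2.13 Å, turned out 0.04 Å too long. C2-C1 passes from 1.36 Å in the starting form to 1.41 Å at the top of the barrier and to 1.52 Å in the final form. Pd4-C2 moves from 2.16 Å at the top of the barrier to 2.09 Å in the final form. Pd4-P6 goes from 2.36 Å through 2.30 Å at the top of the barrier to 2.25 Å. At the top of the barrier Pd4-P3 measures 2.30 Å; it is 2.27 Å in the starting form and 2.37 Å in the final form.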